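`Cc1ccc([N+:7]([BH3-:4])=[CH2:3])cc1`

H4-C3 has to form and B4-H4 has to break in `Cc1ccc([N+:7]([BH3-:4])=[CH2:3])cc1>>Cc1ccc([N:7]([BH2:4])[CH3:3])cc1`. As drawn, from left to right, this step is a hydride shift from boron to carbon in the Lewis adduct of a borane and an imine. The step starts from the Lewis adduct of the borane and the imine, and the B-N bond stays; the saddle point and the path are computed here for that adduct alone, in the gas phase.

What sits on the reacting atoms? On the left, B4 carries three hydrogens, H4 among them, and a bond to N7, and it bears the formal negative charge. N7 bears the formal positive charge and holds C3, a methylene end, by a double bond as drawn; its third bond goes to a benzene ring with a methyl group para to N7. On the right, C3 has three hydrogens, the former H4 among them, B4 keeps two, and both formal charges are gone. C3-N7 drops to a single bond in the drawing.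

Across what gap does H4 have to travel? The path opens with a B4-H4 distance of 1.22 Å at the reactant end of the path and closes with an H4-C3 distance of 1.10 Å at the product end of the path. The saddle point between these ends shows lengths of 1.98 Å for H4-C3 and 1.26 Å for B4-H4 at the transition state, and it has a single imaginary frequency of 433i cm-1.

Which of the two bonds carries the motion across that saddle point? H4-C3 makes up 98% of the stretching of the two forming and breaking bonds in the imaginary mode, and B4-H4 makes up 2% of the stretching of the two forming and breaking bonds in the imaginary mode.

The charges are IAO charges and the bond orders are of Wiberg's kind, in the IAO basis, at B3LYP-D3(BJ)/def2-SVP. How far has each bond come at the saddle point? H4-C3 has made 10% of its change in bond order at the transition state, and B4-H4 has made 18% of its change in bond order. Where does that place the saddle point between the two ends? On average the two forming and breaking bonds stand at 14% of their change in bond order, and this is an early transition state.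

What about the two bonds to N7, the one to C3 and the one to B4? The saddle point has a C3-N7 bond order of 1.50 at the transition state and a B4-N7 bond order of 0.68.

What charge does the moving hydrogen carry? The calculation has H4 with a charge of -0.04 e at the reactant end of the path and then H4 with a charge of 0.01 e at the transition state.

How high is the climb, and what does the path look like? The level is ωB97M-V/def2-TZVP//B3LYP-D3(BJ)/def2-SVP in the gas phase, the energies are given in free energy (low modes after Grimme, 1 M) and a barrier is counted from the reactant at its lowest located minimum, unless something else is named. The path has a single stage, and the calculation arrives at a barrier of 25.7 kcal/mol at ωB97M-V/def2-TZVP//B3LYP-D3(BJ)/def2-SVP in the gas phase, in free energy (low modes after Grimme, 1 M), above the reactant at its lowest located minimum.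

What does a surrounding continuum do to that height? Going from the gas phase to the SMD (solvation model based on density) continuum model of toluene at B3LYP-D3(BJ)/def2-SVP, in electronic energy, raises the barrier, counted from the reactant at its lowest located minimum, by 1.8 kcal/mol. For the other medium in the calculation, going from the gas phase to the SMD (solvation model based on density) continuum model of acetonitrile at B3LYP-D3(BJ)/def2-SVP, in electronic energy, raises the barrier, counted from the reactant at its lowest located minimum, by 3.5 kcal/mol.

Where does the step end? The calculation places it at a -29.3 kcal/mol reaction energy at ωB97M-V/def2-TZVP//B3LYP-D3(BJ)/def2-SVP in the gas phase, in free energy (low modes after Grimme, 1 M), between the reactant and the product, each at its lowest located minimum.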